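Question: how does the addition of `[O-:9][N+:8]#[C:6]Br` to the allyl double bond of `[CH2:3]=[CH:7]COC(=O)C=C` run, what does its transition state look like, and how high is its barrier?

Start with what the drawn structures show. Partner A is `[O-:9][N+:8]#[C:6]Br`, which bears C6, N8 and O9, and partner B is `[CH2:3]=[CH:7]COC(=O)C=C`, which bears C3 and C7. In partner A, C6 carries a bromine atom and is joined to N8, which has a formal positive charge. O9 sits at the other side of N8 with a formal negative charge. In partner B, C3 is a terminal methylene carbon. C7 carries one hydrogen and the methylene group that leads to the ester oxygen. The second double bond of partner B, next to the carbonyl group, appears unchanged in the product `C=CC(=O)OC[C@@H:7]1[CH2:3][O:9][N:8]=[C:6]1Br`. Two new bonds are needed: C6-C7 forms and O9-C3 forms. C6-N8 drops to a double bond and C7-C3 drops to a single bond. The product therefore holds a ring of five atoms with the bromine still on C6.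

From the structures alone, a forecaster expected one ring-closing event in which both new bonds are made. The forecaster reasoned that the reacting alkene has only an alkyl-type substituent and should be neither strongly nucleophilic nor strongly electrophilic. It reasoned that the bromine would make the dipole somewhat more electrophilic, and that it would steady a partial charge growing on C6. The forecaster concluded that the carbon-carbon bond should be further along than the carbon-oxygen bond at the saddle point, and that it should also be the shorter of the two. For the barrier the forecaster expected a moderate value, with the bromine expected to take a little off it.

Now the computed geometry. The reacting atoms form a ring of five atoms, and the optimised saddle point has C6-C7 at 2.27 Å and O9-C3 at 2.34 Å at the transition state. For the carbon-carbon contact, the forecast of 2.18 Å for C6-C7 is 0.09 Å shorter than the calculated value and counts as a hit. The forecast of 2.38 Å for O9-C3 is 0.04 Å longer than the calculated value and counts as a hit.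

How far have the two bonds come? Here by bond order is meant the Wiberg bond order in the IAO basis, by charge the IAO charge, at B3LYP-D3(BJ)/def2-SVP. The bond order of C6-C7 at the transition state, 0.26, and that of O9-C3, 0.22, are about the same. On the matter of which bond has advanced further, the blind forecast that C6-C7 would be further along than O9-C3 at the transition state stays open: the calculation does not settle it. On average the two forming bonds stand at 25% of their change in bond order at the transition state, and this is an early transition state.

What does it cost to bring each partner into shape? The electronic distortion energy of partner A at B3LYP-D3(BJ)/def2-SVP in the gas phase, 15.8 kcal/mol, is larger than that of partner B, 3.8 kcal/mol. Against this stands an electronic interaction energy of -15.2 kcal/mol between the two distorted partners at the transition state at B3LYP-D3(BJ)/def2-SVP in the gas phase.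

How high is the climb? A word on convention: what follows is free energy (low modes after Grimme, 1 M) at ωB97M-V/def2-TZVP on geometries from B3LYP-D3(BJ)/def2-SVP in the gas phase wherever nothing else is named, with each barrier counted from the complex of the two partners. The calculation gives a 17.5 kcal/mol barrier in free energy (low modes after Grimme, 1 M) above the complex of the two partners at ωB97M-V/def2-TZVP//B3LYP-D3(BJ)/def2-SVP in the gas phase. Regarding this height, the blind forecast of 18.5 kcal/mol for the barrier in free energy (low modes after Grimme, 1 M) above the complex of the two partners at ωB97M-V/def2-TZVP//B3LYP-D3(BJ)/def2-SVP in the gas phase lies 1.0 kcal/mol over the calculated value and counts as a hit. The step ends with a reaction energy in free energy (low modes after Grimme, 1 M) between the minima at the two ends of the path at ωB97M-V/def2-TZVP//B3LYP-D3(BJ)/def2-SVP in the gas phase that comes to -46.2 kcal/mol.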